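`C/[C:2](=[N:9]\N)[NH:1][C:7](=O)O`

C7-N9 to make and N1-C7 to break: that is the task in `C/[C:2](=[N:9]\N)[NH:1][C:7](=O)O>>[H]/[N:1]=[C:2](\C)[N:9](N)[C:7](=O)O`. A carbon-nitrogen bond forms, a carbon-nitrogen bond breaks, a carbon-nitrogen single bond becomes a double bond and a carbon-nitrogen double bond becomes a single bond: this step and the other members of its class, steps that start from one molecule, taken from a public data set and computed anew, share this pattern of bonds. The sorting looks at the changing bonds and at which of them share an atom, at nothing beyond in the molecule; the members hold up to 9 non-hydrogen atoms.

What is the reactant? It is a single open-chain molecule with no ring as drawn. C2 carries a methyl group and stands between two nitrogens, with a single bond to N1 and a double bond to N9. N1 carries one hydrogen and links C2 to C7. N9 carries an amino group. C7 is the carbon of a carbamic acid: it bears a doubly bonded oxygen and a hydroxyl group, and its third bond runs to N1.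

What has to happen at C7? N1 and N9 are both attached to C2, so C7 exchanges one nitrogen of that carbon for the other. N1-C7 breaks and C7-N9 forms.

What happens at C2? N1-C2 rises to a double bond and C2-N9 drops to a single bond.

Which atoms make up the saddle point's ring? The reacting atoms N1, C2, N9 and C7 form a ring of four atoms there.

What is new in the product? It is a carbamic acid on N9, which now bears the amino group, C2 and C7 on three single bonds. N1 is now an imine nitrogen, with one hydrogen and a double bond to C2.

In this class one molecule passes through the saddle point; level, geometries and harmonic frequencies: B3LYP-D3(BJ)/def2-SVP; an ideal gas, 298.15 K, 1 atm; barriers count from the minimum at the reactant end of the path. To the electronic barrier are added the changes in zero-point energy and thermal enthalpy and the entropy term, which is minus the temperature times the change in entropy. In free energy the barrier of this step reads 48.2 kcal/mol, in electronic energy 50.1 kcal/mol: they differ by the correction, -1.9 kcal/mol. Over 76 counted steps of the class: a median correction of -1.8 kcal/mol, -3.2 kcal/mol to -0.7 kcal/mol for four in five; this step's correction lies inside that range. Taking 1.8 kcal/mol off the electronic barrier of each of these steps gave the one in free energy to within 1.4 kcal/mol in at least four cases in five: the margin to keep. Here: 48.3 kcal/mol with the median correction, 48.2 kcal/mol by the calculation: 0.1 kcal/mol apart, inside the margin.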